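What happens, bond by bond, in the step `[F:6][C:2][F:9].CC(C)(c1ccc(C(F)(F)F)cc1)[C:1]#[CH:8]>>CC(C)(c1ccc(C(F)(F)F)cc1)[C:1]1=[CH:8][C@@:2]1([F:6])[F:9]`, and what barrier does the calculation give for it?

Two fluorines, F6 and F9, sit on C2 of `[F:6][C:2][F:9]`, and C2 carries nothing else: it has two neighbours, no hydrogen and no further substituent. The other molecule, `CC(C)(c1ccc(C(F)(F)F)cc1)[C:1]#[CH:8]`, offers a carbon-carbon triple bond at the end of its chain, with C8 and C1 as the two ends. C8 is the terminal carbon and bears one hydrogen. C1 bears no hydrogen; its one substituent is a quaternary carbon. That quaternary carbon carries two methyl groups and a benzene ring, and the benzene ring has a trifluoromethyl group para to the quaternary carbon. Each of the two molecules is neutral, with no formal charge drawn on any atom.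

The step drawn here, read from left to right, is an addition of a singlet carbene to an alkyne (a cyclopropene forms).

Two new bonds form, and both end at C2: C2-C8 forms, and C2-C1 forms. Between the two alkyne carbons, C8-C1 drops to a double bond. Nothing leaves in this step, and the methyl groups, the benzene ring and the trifluoromethyl group appear unchanged on the right of the arrow. The product holds one new ring, and that ring is three-membered. In it C2 bears F6 and F9 and has four single bonds, while C8, with its hydrogen, and C1, with its quaternary carbon, are the two ends of the ring double bond.

Both barriers are electronic energies in the gas phase, counted from the separated molecules, on geometries from B3LYP-D3(BJ)/def2-SVP.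

9.1 kcal/mol at B3LYP/def2-SVP, 4.1 kcal/mol at B3LYP-D3(BJ)/def2-SVP: this step's barrier moves by -5.0 kcal/mol between the two.

The 30 steps of its class computed alike show -4.9 kcal/mol in the median for that change, eight of ten between -5.3 kcal/mol and -4.3 kcal/mol: this step lies inside that span.

Add the class's median to a barrier at B3LYP/def2-SVP: in eight of ten or more of these steps the sum lay within 0.6 kcal/mol of the barrier at B3LYP-D3(BJ)/def2-SVP; on a next step of the class allow for as much.

On this step itself 9.1 kcal/mol with the median added gives 4.2 kcal/mol, 0.1 kcal/mol from the 4.1 kcal/mol at B3LYP-D3(BJ)/def2-SVP: within that allowance; without the median added the miss is 5.0 kcal/mol; this step is one of the 30 steps counted.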